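The labels in `C=[CH:1][NH2:4].N/[CH:5]=[CH:2]\O>>C=[CH:1][C@@H:5](N)[C@@H:2](O)[NH2:4]` mark the bonds that have to be made and broken. The bonds that change in this step: a carbon-carbon bond forms, a carbon-nitrogen bond forms, a carbon-nitrogen bond breaks and a carbon-carbon double bond becomes a single bond; the members of its class, steps that start from two molecules, drawn from a public data set and recomputed here, share this pattern. In the steps of one class the same bonds change and the same ones share an atom; the members have at most 10 non-hydrogen atoms. C5-C1 and C2-N4 have to be made, N4-C1 has to be broken, and C2-C5 drops to a single bond. The molecule that brings C1 and N4 is a vinylamine, `C=[CH:1][NH2:4]`: N4 is an amino nitrogen with two hydrogens, and it stands on C1, an alkene carbon with one hydrogen and a double bond to a methylene end. The partner, `N/[CH:5]=[CH:2]\O`, is a two-carbon alkene with a heteroatom on each end: C5 bears an amino group and one hydrogen, C2 a hydroxyl group and one hydrogen, and the two groups are drawn cis across the double bond. At the saddle point the reacting atoms form a ring of four atoms, in the sequence C1, C5, C2, N4. The product, `C=[CH:1][C@@H:5](N)[C@H:2]([NH2:4])O`, is open-chain, and C1 and N4, neighbours in the vinylamine, now stand apart with C5 and C2 between them. C5 now bears the vinyl group and keeps its amino group, while C2 bears N4 as a second amino group beside its hydroxyl group. Both C5 and C2 are stereocentres as drawn. One level throughout, B3LYP-D3(BJ)/def2-SVP, geometries and harmonic frequencies included; 298.15 K, ideal gases at 1 atm each; in this class two molecules meet at the saddle point; each barrier is taken from the separated molecules. To reach a free energy of activation the electronic barrier is corrected for zero-point energy, for thermal enthalpy and, through minus the temperature times its change, for entropy. The electronic barrier of this step, 53.3 kcal/mol, becomes 66.9 kcal/mol in free energy: the correction amounts to +13.6 kcal/mol. Taken alone the entropy term amounts to +13.7 kcal/mol; joining two freely moving molecules into one unit at the saddle point trades translation and rotation for vibration. Over 210 counted steps of the class: a median correction of +14.1 kcal/mol, +12.6 kcal/mol to +15.5 kcal/mol for four in five; this step's correction lies inside that range. With 14.1 kcal/mol added, the electronic barrier met the barrier in free energy within 1.5 kcal/mol in at least four of five counted steps; the same serves for a further step of the class. The rule's answer for this step is 67.4 kcal/mol, the calculated barrier 66.9 kcal/mol; they part by 0.5 kcal/mol: inside the margin.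

How often such an estimate holds was counted on some computed cases of the class; for further cases it may hold less often.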